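Which end of `[O-:8][N+:1]#[C:7]C(F)(F)F` bonds to which carbon of `CO/[CH:3]=[CH:5]/[N+](=O)[O-]`, and how high is the barrier each way?

Take it slowly, and keep the labels in view. On one side, the trifluoromethyl group sits on C7, C7 is bonded to N1, and N1 carries O8. On the other side, a double bond joins C3 and C5. C3 bears the methoxy group, C5 bears the nitro group, and each of them also has one hydrogen. Two ends meet two ends, and that leaves two pairings. On the nitro-bearing carbon at carbon path, C7-C5 and O8-C3 form, giving `CO[C@@H:3]1[O:8][N:1]=[C:7](C(F)(F)F)[C@H:5]1[N+](=O)[O-]`. Here C3 ends up bonded to both the methoxy oxygen and O8. On the nitro-bearing carbon at oxygen path, C7-C3 and O8-C5 form, giving `CO[C@H:3]1[C:7](C(F)(F)F)=[N:1][O:8][C@@H:5]1[N+](=O)[O-]`. Here C5 ends up bonded to both the nitro nitrogen and O8. Each product is a ring of five atoms, with O8 bonded to N1 and a double bond between N1 and C7.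

The forecaster reasoned that electronic matching should decide the pairing. It thought that the trifluoromethyl group would make C7 the electrophilic end and O8 the nucleophilic end. It reasoned that the methoxy group would push electron density through the double bond toward C5, and it judged that C3 should be the carbon that nucleophiles attack. The forecaster expected that C7 would seek C5 and that O8 would seek C3, while the other pairing would match like with like. The forecaster expected that the nitro-bearing carbon at carbon path would have the lower barrier, and it guessed a size for the gap.

Barriers are counted from the separated molecules; unless something else is named they are given in electronic energy, in the gas phase, at ωB97M-V/def2-TZVP//B3LYP-D3(BJ)/def2-SVP. The blind forecast that the nitro-bearing carbon at carbon path would have the lower barrier holds: the barrier in electronic energy above the separated molecules at ωB97M-V/def2-TZVP//B3LYP-D3(BJ)/def2-SVP in the gas phase on the nitro-bearing carbon at oxygen path, 17.3 kcal/mol, is higher than that on the nitro-bearing carbon at carbon path, 12.0 kcal/mol. As for the size of the difference, the blind forecast of 3.0 kcal/mol for the gap by which the nitro-bearing carbon at carbon path would lie below the other, both barriers taken in electronic energy above the separated molecules at ωB97M-V/def2-TZVP//B3LYP-D3(BJ)/def2-SVP in the gas phase, came out 2.3 kcal/mol too small.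

In the calculation, the barrier in electronic energy above the separated molecules at ωB97M-V/def2-TZVP//B3LYP-D3(BJ)/def2-SVP in the gas phase of the nitro-bearing carbon at oxygen path lies 5.3 kcal/mol above that of the nitro-bearing carbon at carbon path. The nitro-bearing carbon at carbon path is favoured over the nitro-bearing carbon at oxygen path, of the paths computed. The barrier in electronic energy above the separated molecules at B3LYP-D3(BJ)/def2-SVP in the gas phase on the nitro-bearing carbon at oxygen path, 12.0 kcal/mol, is higher than that on the nitro-bearing carbon at carbon path, 6.7 kcal/mol. Going on to the two rings, the reaction energy in electronic energy between the separate, relaxed molecules of the two sides at ωB97M-V/def2-TZVP//B3LYP-D3(BJ)/def2-SVP in the gas phase on the nitro-bearing carbon at carbon path, -51.8 kcal/mol, is lower than that on the nitro-bearing carbon at oxygen path, -46.1 kcal/mol.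

Now the transition states themselves: what do they look like? The bond orders are of Wiberg's kind, in the IAO basis and the charges are IAO charges, at B3LYP-D3(BJ)/def2-SVP. The transition state is early in both paths. Look next at the new bonds of each path. C7-C5 has made 30% of its change in bond order at the transition state of the nitro-bearing carbon at carbon path, and O8-C3 has made 18% of its change in bond order. On the other side of the fork, C7-C3 has made 39% of its change in bond order at the transition state of the nitro-bearing carbon at oxygen path, and O8-C5 has made 22% of its change in bond order. At the transition state of the nitro-bearing carbon at oxygen path, O8-C5 is less advanced than C7-C3.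

The charges at the two transition states come next. The charge on C7 at the transition state of the nitro-bearing carbon at carbon path, -0.04 e, and that at the transition state of the nitro-bearing carbon at oxygen path, -0.04 e, are about the same. The two carbons of the drawn double bond carry a charge of 0.13 e on C3 at the transition state of the nitro-bearing carbon at carbon path and a charge of -0.17 e on C5. The same two atoms carry a charge of 0.08 e on C3 at the transition state of the nitro-bearing carbon at oxygen path and a charge of -0.14 e on C5. The charge on O8 at the transition state of the nitro-bearing carbon at oxygen path, -0.25 e, is more positive than that at the transition state of the nitro-bearing carbon at carbon path, -0.32 e.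

Does the charge on O8 at the transition state go along with the barrier?

In this pair the lower barrier in electronic energy above the separated molecules at ωB97M-V/def2-TZVP//B3LYP-D3(BJ)/def2-SVP in the gas phase goes with the more negative charge on O8 at the transition state.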